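The reaction as drawn is `O1[C@]23[C@]1([C@@H](C)CC[C@@H](C(C)=C)[CH2:2]2)CC[C@]3(C)O.[N:4]1(C(=O)c2c(cccc2)C1=O)[O:6]>>C[C@@]1(CC[C@@]23O[C@@]31[CH:2][C@H](C(=C)C)CC[C@@H]2C)O.O=C1c2ccccc2C([N:4]1[OH:6])=O`. This is a hydrogen atom transfer to the phthalimide N-oxyl radical. The substrate is built from a seven-membered carbocycle fused to a five-membered ring, with an epoxide on the two shared carbons. The five-membered ring bears a methyl group and a hydroxyl group on one carbon, and the seven-membered ring bears a methyl group and an isopropenyl group. C2 is a methylene carbon bonded to one epoxide carbon and to the ring carbon that bears the isopropenyl group. In the phthalimide oxyl, the radical oxygen O6 is bonded to N4, the nitrogen between the two carbonyl groups. Between the drawn sides, C2-H2 breaks and H2-O6 forms, and in the products C2 is a carbon radical.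

The forecaster saw the drawings, the changing bonds, the method and the questions, but no number. The forecaster judged C2 to be an ordinary secondary methylene. The forecaster reasoned that the radical at C2 would gain no real stabilisation from the alkene one carbon removed. The neighbouring epoxide carbon was expected to offer only weak help. The epoxide oxygen was expected to disfavour attack by the electrophilic oxyl slightly. The forecaster concluded that C2-H2 would be about as strong as the same bond in a normal cycloalkane and clearly stronger than the new oxygen-hydrogen bond. An uphill transfer would imply H2 lying slightly closer to O6 than to C2. For the barrier, the forecaster reasoned that this radical would abstract unactivated secondary hydrogens slowly but measurably. The forecaster argued that counting from the bound partners and using a purely electronic energy would both raise the value.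

The scale is gas-phase electronic energy, from the complex of both partners. The neural network potential OrbMol v2 produced both geometries and energies. The potential mimics ωB97M-V with def2-TZVPD. Every electronic energy holds a correction from a small network taught on related steps at the potential's target DFT level.

For this step the calculation finds a 25.9 kcal/mol barrier. The blind guess of 18.0 kcal/mol for the barrier came out 7.9 kcal/mol too low. Next comes an energy of reaction of 14.4 kcal/mol, between the path's two minima, where the products lie together as one complex. The barrier counts from a single arrangement and conformer of the partners, and a lower one is not ruled out.

The geometries come next. On the imide side the series is an N4-O6 distance of 1.25 Å at the reactant end of the path, an N4-O6 distance of 1.32 Å in the transition structure and an N4-O6 distance of 1.36 Å at the path's product end. For the carbon-hydrogen bond that breaks, the optimised structures set a C2-H2 distance of 1.09 Å at the reactant end of the path beside C2-H2 at 1.35 Å in the transition structure. The guess of 1.33 Å for C2-H2 turned out 0.02 Å too short. On the oxygen side, the computed geometries pair an H2-O6 distance of 0.98 Å at the path's end with H2-O6 of length 1.21 Å at the transition state. The forecast of 1.21 Å for H2-O6 turned out right to the printed digit. Electronic energies hold no zero-point energy, while a hydrogen moves in this step.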